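The question is what number to quote as the barrier of the step below, and what that number depends on.

The reaction is `Fc1ccccc1[C:9](/[CH:2]=[CH:6]\[CH3:4])=[O:7]>>Fc1ccccc1/[C:9](=[CH:2]/[CH:6]=[CH2:4])[OH:7]`. In the reactant `[CH3:4]/[CH:6]=[CH:2]\[C:9](=[O:7])c1ccccc1F`, the carbonyl carbon C9 carries O7 and an aromatic ring with a fluorine beside the point of attachment. C9 is also bonded to C2, C2 is joined by a double bond to C6, and C6 carries the methyl carbon C4, which holds H4. The atoms O7, C9, C2, C6 and C4 thus form an unbroken chain, with H4 at its end. As drawn, H4-C4 breaks and H4-O7 forms. Along the chain, C4-C6 rises to a double bond, C2-C9 rises to a double bond, C6-C2 drops to a single bond and C9-O7 drops to a single bond. The step drawn here, read from left to right, is a [1,5] sigmatropic shift of hydrogen from a methyl group, cis to the carbonyl group, to the oxygen of an enone or enal, giving a dienol.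

How high is the saddle point above the reactant? How does that height read when other kinds of energy take the place of the bare electronic energy? How does it read at other levels on the same geometries? And where does the step end?

For the answer, what follows is electronic energy at ωB97M-V/def2-TZVP on geometries from B3LYP-D3(BJ)/def2-SVP in the gas phase, with each barrier counted from the reactant at its lowest located minimum, wherever nothing else is named. The calculation finds a barrier of 30.4 kcal/mol in electronic energy above the reactant at its lowest located minimum at ωB97M-V/def2-TZVP//B3LYP-D3(BJ)/def2-SVP in the gas phase.

Zero-point energy is the vibrational energy that a molecule keeps even in its lowest vibrational state. With that term included, the step has a barrier of 27.7 kcal/mol in electronic energy with zero-point energy above the reactant at its lowest located minimum at ωB97M-V/def2-TZVP//B3LYP-D3(BJ)/def2-SVP in the gas phase. As a shift, at B3LYP-D3(BJ)/def2-SVP in the gas phase, electronic energy with zero-point energy in place of electronic energy lowers the barrier, counted from the reactant at its lowest located minimum, by 2.7 kcal/mol.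

The next kind of energy is enthalpy, and the step has a barrier of 26.9 kcal/mol in enthalpy above the reactant at its lowest located minimum at ωB97M-V/def2-TZVP//B3LYP-D3(BJ)/def2-SVP in the gas phase. Again as a shift, at B3LYP-D3(BJ)/def2-SVP in the gas phase, enthalpy in place of electronic energy lowers the barrier, counted from the reactant at its lowest located minimum, by 3.5 kcal/mol.

Free energy comes next, and the step has a barrier of 29.4 kcal/mol in free energy (harmonic, 1 atm) above the reactant at its lowest located minimum at ωB97M-V/def2-TZVP//B3LYP-D3(BJ)/def2-SVP in the gas phase. The standard state is the next choice, and here the step has a barrier of 29.4 kcal/mol in free energy (harmonic, 1 M) above the reactant at its lowest located minimum at ωB97M-V/def2-TZVP//B3LYP-D3(BJ)/def2-SVP in the gas phase. The low modes are the last choice, and their treatment gives a barrier of 28.7 kcal/mol in free energy (low modes after Grimme, 1 atm) above the reactant at its lowest located minimum at ωB97M-V/def2-TZVP//B3LYP-D3(BJ)/def2-SVP in the gas phase. With both choices made, the step has a barrier of 28.7 kcal/mol in free energy (low modes after Grimme, 1 M) above the reactant at its lowest located minimum at ωB97M-V/def2-TZVP//B3LYP-D3(BJ)/def2-SVP in the gas phase. Expressed as a shift, at B3LYP-D3(BJ)/def2-SVP in the gas phase, free energy (low modes after Grimme, 1 atm) in place of electronic energy lowers the barrier, counted from the reactant at its lowest located minimum, by 1.7 kcal/mol. For the other standard state, at B3LYP-D3(BJ)/def2-SVP in the gas phase, free energy (low modes after Grimme, 1 M) in place of electronic energy lowers the barrier, counted from the reactant at its lowest located minimum, by 1.7 kcal/mol.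

What happens to the number when the geometries stay and the level of theory changes? Across the series, level after level on the same structures (the saddle point and the minima on both sides, from B3LYP-D3(BJ)/def2-SVP), the barrier in electronic energy above the reactant at its lowest located minimum in the gas phase reads 27.2 kcal/mol at B3LYP-D3(BJ)/def2-SVP, 31.5 kcal/mol at B3LYP/6-31G(d), 29.8 kcal/mol at M06-2X/6-311+G(d,p), 26.1 kcal/mol at PBE0-D3(BJ)/def2-TZVP and 30.4 kcal/mol at ωB97M-V/def2-TZVP. Taken as a shift, set against B3LYP-D3(BJ)/def2-SVP, B3LYP/6-31G(d)//B3LYP-D3(BJ)/def2-SVP raises the barrier, counted from the reactant at its lowest located minimum, by 4.3 kcal/mol; both barriers are in electronic energy in the gas phase. Likewise, set against B3LYP-D3(BJ)/def2-SVP, M06-2X/6-311+G(d,p)//B3LYP-D3(BJ)/def2-SVP raises the barrier, counted from the reactant at its lowest located minimum, by 2.6 kcal/mol; both barriers are in electronic energy in the gas phase.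

Where does the step lead? The product is the dienol `C=C/C=C(\O)c1ccccc1F`. The step has a reaction energy that comes to 9.9 kcal/mol in electronic energy between the minima at the two ends of the path at B3LYP-D3(BJ)/def2-SVP in the gas phase. The path shows a reaction energy that comes to 10.0 kcal/mol in electronic energy between the minima at the two ends of the path at ωB97M-V/def2-TZVP//B3LYP-D3(BJ)/def2-SVP in the gas phase.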